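What can anyone know from a drawing alone? The forecaster could see the reaction below and the bonds that change in it, and it could see no energy, no length and no charge. `N#CC[N:5]=[N+:9]=[N-:4].C/[CH:8]=[CH:3]\C1CCC1>>C[C@H:8]1[N:5](CC#N)[N:9]=[N:4][C@H:3]1C1CCC1` As drawn, from left to right, this step is a 1,3-dipolar cycloaddition of an azide to an alkene. Partner A is `N#CC[N:5]=[N+:9]=[N-:4]`, which bears N4, N5 and N9, and partner B is `C/[CH:8]=[CH:3]\C1CCC1`, which bears C3 and C8.

Start with what the labels allow. N5 carries the cyanomethyl group, N4 is the terminal nitrogen and N9 stands between them. C8 carries a methyl group and C3 a cyclobutyl ring, and the alkene is drawn cis. Two bonds form, N5-C8 and N4-C3, and a ring of five atoms closes. C8-C3 drops to a single bond, and so does N5-N9. Three questions remain open from here: how high the barrier is, how long the two forming bonds are at the saddle point, and what the transition state looks like.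

What barrier should one reckon with? The forecaster reasoned that the azide would lack any activation by conjugation. It expected the internal cis alkene to have its cyclobutyl group in the way. The forecaster judged that such a pair would face a barrier above that of an activated alkene. And the lengths? The forecaster mistook N4 for the more nucleophilic end, which in an azide is the substituted nitrogen, here N5, and it expected N4-C3 to be the shorter of the two forming bonds. It guessed a separate length for each. The look of the transition state would then depend on the energy of the whole step. The forecaster reasoned that the step would be exothermic, and it expected long forming bonds and an early transition state.

Each of these claims needs its own test, and any energy needs a convention first. The level is ωB97M-V/def2-TZVP//B3LYP-D3(BJ)/def2-SVP in the gas phase, the energies are given in electronic energy with zero-point energy and a barrier is counted from the separated molecules, unless something else is named. Where does the step end? The calculation closes it with a reaction energy that comes to -31.9 kcal/mol between the separate, relaxed molecules of the two sides, in electronic energy with zero-point energy at ωB97M-V/def2-TZVP//B3LYP-D3(BJ)/def2-SVP in the gas phase. Is there any stop on the way there? The path has a single stage.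

What, then, does it cost to reach the saddle point? Begin with the bending of each partner into its shape there. The electronic distortion energy of partner A at B3LYP-D3(BJ)/def2-SVP in the gas phase, 21.4 kcal/mol, is larger than that of partner B, 7.3 kcal/mol. The opposing term is an electronic interaction energy of -17.8 kcal/mol between the two distorted partners at the transition state at B3LYP-D3(BJ)/def2-SVP in the gas phase. At the level of the geometry, the calculation arrives at an 11.0 kcal/mol barrier above the separated molecules, in electronic energy at B3LYP-D3(BJ)/def2-SVP in the gas phase. The figure to test is an 18.4 kcal/mol barrier above the separated molecules, in electronic energy with zero-point energy at ωB97M-V/def2-TZVP//B3LYP-D3(BJ)/def2-SVP in the gas phase. The blind forecast of 24.0 kcal/mol for the barrier in electronic energy with zero-point energy above the separated molecules at ωB97M-V/def2-TZVP//B3LYP-D3(BJ)/def2-SVP in the gas phase came out 5.6 kcal/mol too high.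

Next comes the geometry of the saddle point, one bond at a time. The optimised structure has N5-C8 at 2.23 Å at the transition state. The forecast of 2.30 Å for N5-C8 came out 0.07 Å too long, which counts as a hit. Its partner bond stands at N4-C3 at 2.14 Å. The forecast of 2.15 Å for N4-C3 came out 0.01 Å too long, which counts as a hit.

A length means little until its end point is known. The path ends with N5-C8 at 1.48 Å at the product end of the path and N4-C3 at 1.49 Å. Distances also say nothing about the electrons, and for those a second measure has to be defined. The charges are IAO charges and the bond orders are of Wiberg's kind, in the IAO basis, at B3LYP-D3(BJ)/def2-SVP.

Which way can electrons go between the partners? The frontier orbitals are the place to look. The gap from the HOMO of partner A to the LUMO of partner B at B3LYP-D3(BJ)/def2-SVP, 8.4 eV, is larger than the gap from the HOMO of partner B to the LUMO of partner A at B3LYP-D3(BJ)/def2-SVP, 5.0 eV. Has charge moved by the saddle point, and how much? Partner B has given up 0.12 e of charge at the transition state, and partner A has taken up 0.12 e of charge at the transition state.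

That leaves the look of the transition state, and for this the bonds themselves must be read. The forming pair shows N5-C8 with a bond order of 0.29 at the transition state and N4-C3 with a bond order of 0.35. The three bonds of the old framework show N5-N9 with a bond order of 1.39, C8-C3 with a bond order of 1.52 and N9-N4 with a bond order of 2.10. How far have the forming bonds come? N5-C8 stands at 30% of its change in bond order, and N4-C3 stands at 36% of its change in bond order. The two forming bonds have made 33% of their change in bond order on average, and the calculation adds a synchronicity of 0.90 at the transition state. The blind forecast that the transition state would be early holds: the saddle point is early.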